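I begin with what the forecaster could see, and what not. It had the structures, the bonds that change, the level, the medium and the question. It had no number from the calculation. So I start where it started, with the step as drawn: `C[c:6]1[cH:2][cH:7]c(=O)o[cH:1]1.O=[N+]([O-])c1ccc([C:4]#[CH:3])cc1>>C[C:6]1=[CH:2][C@H:7]2C(=O)O[C@@H:1]1[C:4](c1ccc([N+](=O)[O-])cc1)=[CH:3]2`.

As drawn, from left to right, this step is a Diels-Alder reaction of a 2-pyrone with an alkyne.

Partner A is `C[c:6]1[cH:2][cH:7]c(=O)o[cH:1]1`, which bears C1, C2, C6 and C7, and partner B is `[CH:3]#[C:4]c1ccc([N+](=O)[O-])cc1`, which bears C3 and C4.

I commit to the atoms before anything else. C1 carries the ring oxygen. C7 is bonded to the carbonyl carbon. C6 bears the methyl group. C4 bears the nitrophenyl ring, and C3 is the terminal alkyne carbon. Two bonds form: C7-C3 and C1-C4. C2-C6 rises to a double bond. C7-C2 drops to a single bond. C6-C1 drops to a single bond. C3-C4, the triple bond of partner B, is drawn double in the product.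

Now I follow the forecaster. The forecaster reasoned that C3 would be the exposed and electron-poor end of the alkyne. The forecaster expected C7-C3 to be the more advanced of the two forming bonds. C1-C4 should lag because the aryl ring on C4 would stand in the way. The forecaster thought the electronic match at that pair would be weaker too. It judged that both bonds would still be well beyond their final lengths at the saddle point. The forecaster concluded that the diene would be only partly distorted. The transition state should sit roughly midway along the path. On the energy, the forecaster reasoned that disrupting the pyrone would cost more than with an ordinary diene. It thought that an alkyne would be a reluctant dienophile even with the nitroaryl group attached. Both costs should push up the barrier above the encounter complex.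

Now the calculation. I go to the saddle point, which has a single imaginary frequency of 475i cm-1. The path has a single stage.

Lengths come next. The optimised structure has C7-C3 measuring 2.09 Å at the transition state. The forecast of 2.15 Å for C7-C3 is 0.06 Å longer than the calculated value and counts as a hit. The other forming bond appears as C1-C4 measuring 2.35 Å. The forecast of 2.45 Å for C1-C4 is 0.10 Å longer than the calculated value and counts as a hit. For scale, I look at the finished bonds, with C7-C3 measuring 1.52 Å at the product end of the path and C1-C4 measuring 1.53 Å.

Lengths alone leave me without a common measure, so I need one for the bonds. The bond orders are of Wiberg's kind, in the IAO basis and the charges are IAO charges, at B3LYP-D3(BJ)/def2-SVP. The two new bonds stand at C7-C3 with a bond order of 0.41 at the transition state and C1-C4 with a bond order of 0.27. Inside the ring I find C2-C6 with a bond order of 1.43, C7-C2 with a bond order of 1.35 and C6-C1 with a bond order of 1.37. The alkyne shows C3-C4 with a bond order of 2.38. I put the new bonds on one scale. The two forming bonds have made 34% of their change in bond order on average. The blind forecast that the transition state would be central does not hold: the transition state is early.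

What about charge? Partner A has given up 0.09 e of charge at the transition state, and partner B has taken up 0.09 e of charge at the transition state. I check the frontier orbitals of the two molecules. The gap from the HOMO of partner B to the LUMO of partner A at B3LYP-D3(BJ)/def2-SVP, 5.5 eV, is larger than the gap from the HOMO of partner A to the LUMO of partner B at B3LYP-D3(BJ)/def2-SVP, 3.7 eV.

I turn to energy now. Unless something else is named, an energy here is an electronic energy at ωB97M-V/def2-TZVP on geometries from B3LYP-D3(BJ)/def2-SVP in the gas phase, and a barrier is counted from the complex of the two partners. Bending the partners into shape has its price. The electronic distortion energy of partner A at B3LYP-D3(BJ)/def2-SVP in the gas phase, 19.9 kcal/mol, is larger than that of partner B, 13.2 kcal/mol. Against that cost I set an electronic interaction energy of -15.5 kcal/mol between the two distorted partners at the transition state at B3LYP-D3(BJ)/def2-SVP in the gas phase. The step as a whole carries a -31.8 kcal/mol reaction energy in electronic energy between the minima at the two ends of the path at ωB97M-V/def2-TZVP//B3LYP-D3(BJ)/def2-SVP in the gas phase.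

One question remains: how high is the climb? Keeping the structures of the saddle point and of the minima on both sides as B3LYP-D3(BJ)/def2-SVP gave them, the barrier in electronic energy above the complex of the two partners in the gas phase is 29.5 kcal/mol at B3LYP-D3(BJ)/def2-SVP, 28.3 kcal/mol at B3LYP-D3(BJ)/6-31G(d), 31.9 kcal/mol at M06-2X/6-311+G(d,p), 33.2 kcal/mol at ωB97X-D/6-311+G(d,p) and 31.6 kcal/mol at ωB97M-V/def2-TZVP. The blind forecast of 24.0 kcal/mol for the barrier in electronic energy above the complex of the two partners at ωB97M-V/def2-TZVP//B3LYP-D3(BJ)/def2-SVP in the gas phase lies 7.6 kcal/mol under the calculated value.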